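Two ketenes are on my drawing. The first, `[CH2:4]=[C:6]=O`, has a bare methylene end, C4, attached to its central carbon C6. The second, `[O:3]=[C:9]=CBr`, has its central carbon C9 bonded to the ketene oxygen O3 and to a carbon that carries a bromine. The product `O=[C:6]1[CH2:4]/[C:9](=C\Br)[O:3]1` is drawn with a four-membered ring. Its ring atoms are C6, C4, C9 and O3, and the bromine-bearing carbon stays outside the ring, double-bonded to C9. C4-C9 and C6-O3 are the new bonds. C4-C6 drops to a single bond, and C9-O3 drops to a single bond.

The step drawn here, read from left to right, is a [2+2] cycloaddition of two ketenes to a 4-alkylidene beta-lactone (the diketene type).

How high is the pass between these molecules? And when somebody quotes "the barrier", which number do they mean? Which kind of energy, and counted from where?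

Throughout, energies are given in electronic energy at ωB97M-V/def2-TZVP//B3LYP-D3(BJ)/def2-SVP in the gas phase, unless something else is named, and a barrier is counted from the separated molecules. For the bare electronic energy, the calculation finds a barrier in electronic energy above the separated molecules at ωB97M-V/def2-TZVP//B3LYP-D3(BJ)/def2-SVP in the gas phase that comes to 15.5 kcal/mol.

Zero-point energy is the vibrational energy that a molecule keeps even in its lowest vibrational state. With that term included, the step has a barrier in electronic energy with zero-point energy above the separated molecules at ωB97M-V/def2-TZVP//B3LYP-D3(BJ)/def2-SVP in the gas phase that comes to 17.7 kcal/mol. Next comes a barrier in enthalpy above the separated molecules at ωB97M-V/def2-TZVP//B3LYP-D3(BJ)/def2-SVP in the gas phase that comes to 16.7 kcal/mol. Moving on to free energy, the calculation arrives at a barrier in free energy (harmonic, 1 atm) above the separated molecules at ωB97M-V/def2-TZVP//B3LYP-D3(BJ)/def2-SVP in the gas phase that comes to 29.2 kcal/mol. A different handling of the low modes gives a barrier in free energy (low modes after Grimme, 1 atm) above the separated molecules at ωB97M-V/def2-TZVP//B3LYP-D3(BJ)/def2-SVP in the gas phase that comes to 29.4 kcal/mol. With the other standard state, the two free-energy figures become a barrier in free energy (harmonic, 1 M) above the separated molecules at ωB97M-V/def2-TZVP//B3LYP-D3(BJ)/def2-SVP in the gas phase that comes to 27.3 kcal/mol and a barrier in free energy (low modes after Grimme, 1 M) above the separated molecules at ωB97M-V/def2-TZVP//B3LYP-D3(BJ)/def2-SVP in the gas phase that comes to 27.6 kcal/mol.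

All of those figures start from the separated molecules. Where else can the count start? From the second starting point, the step shows a barrier in electronic energy above the complex of the two partners at ωB97M-V/def2-TZVP//B3LYP-D3(BJ)/def2-SVP in the gas phase that comes to 18.1 kcal/mol. The free-energy count from the same point gives a barrier in free energy (harmonic, 1 atm) above the complex of the two partners at ωB97M-V/def2-TZVP//B3LYP-D3(BJ)/def2-SVP in the gas phase that comes to 24.1 kcal/mol. With the low modes handled the other way, it gives a barrier in free energy (low modes after Grimme, 1 atm) above the complex of the two partners at ωB97M-V/def2-TZVP//B3LYP-D3(BJ)/def2-SVP in the gas phase that comes to 22.3 kcal/mol.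

The method used for the geometries has its own gap between the two starting points. Counted from the complex of the two partners the barrier in electronic energy at B3LYP-D3(BJ)/def2-SVP in the gas phase is 3.7 kcal/mol higher than counted from the separated molecules. Keep basis-set superposition in mind: with a double-zeta basis, partners that sit close use each other's basis functions, so the complex and the saddle point both come out a few kcal/mol too low relative to the separated molecules.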